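How high is the barrier for this step at nickel? We will reach that number at the end, and the drawing comes first.

`[Ni:6](<-[P:4](C)(c1ccccc1)C)([CH2:2][CH2:5]c1ccc2oc(=S)c(C(=O)c3ccco3)cc2c1)[Br:1]>>[NiH:6]<-1([Br:1])(<-[CH:5](=[CH2:2]1)c1cc2cc(c(oc2cc1)=S)C(c1ccco1)=O)<-[P:4](C)(C)c1ccccc1`

The step is a beta-hydride elimination at nickel. Read the drawing atom by atom, with the metal as the place to begin. The geometries and energies are those of OrbMol v2, which is a neural network potential. In the starting complex Ni6 bears dimethylphenylphosphine and bromide. Ni6 also carries C2, a methylene carbon, and C2 is bonded to C5. C5 holds H5 and the aryl group, a benzene ring fused to a six-membered ring containing oxygen. That second ring bears a thione and a ketone carbon that also holds a furan ring. These outer groups stay attached as drawn from start to end. Which bonds does the step change? By the drawing, Ni6-H5 forms while C5-H5 breaks; C5 joins Ni6 as part of the bound alkene.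

What does the drawing leave open? Does H5 already feel the metal at the start? At the start H5 and C5 are held by Ni6 in an agostic contact that is not drawn. How do the groups stand around Ni6? At the start C2 stands across Ni6 from P4, at the end the former H5 from Br1, and no rearranged form was calculated. Which spin state carries the step? All three points were computed with paired spins, as a singlet.

Now follow the atoms through the three points, with H5 first. Ni6-H5 is 1.61 Å in the first minimum, 1.44 Å at the transition state and 1.44 Å in the second minimum. C5-H5 is 1.23 Å in the first minimum. No length is given for C5-H5 at the saddle point, where the method is less certain. Turn next to the carbons on the metal. Ni6-C5 is 2.10 Å in the first minimum. Ni6-C2 is 1.88 Å in the first minimum and 2.00 Å at the saddle. What happens to the link between the carbons? At the saddle point C2-C5 measures 1.39 Å; it is 1.48 Å in the first minimum and 1.36 Å in the second minimum. Do the ligands on the metal stay put? At the transition state Ni6-P4 is 2.17 Å; it is 2.24 Å in the first minimum and 2.13 Å in the second minimum. Ni6-Br1 passes from 2.29 Å in the first minimum to 2.34 Å in the transition structure and to 2.38 Å in the second minimum.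

Now the energies. OrbMol v2 aims to copy ωB97M-V/def2-TZVPD, and a small network taught at this level on like steps corrected its electronic energies. Back to your question, then. Barriers are counted from the starting form, as gas-phase electronic energy. The barrier is a saddle point 1.8 kcal/mol above the start. A single starting conformer lies behind the barrier. How does the step end? The end minus the start comes to 0.4 kcal/mol, and the two count as level. How firm are these figures? One barrier of the step, forward or back, lies near the method's error. What about the moving hydrogen? Zero-point energy is left out of the electronic energies, while a hydrogen moves in this step. How much of the way back survives? Counting zero-point energy, less than one kcal/mol is left of the reverse barrier. What about the rest of the cycle? Just this step of the cycle was computed.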